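`CC(=O)[CH:5]=[N+:1]=[N-:7].CS[C:4](C)=[CH2:6]`

Five atoms make up the ring in which everything happens here: C5, N1 and N7 from the diazo ketone `CC(=O)[CH:5]=[N+:1]=[N-:7]`, and C4 and C6 from the vinyl sulfide `CS[C:4](C)=[CH2:6]`. In the diazo compound C5 carries the acetyl group and a hydrogen, N1 sits in the middle with the formal positive charge, and N7 is the terminal nitrogen with the formal negative charge. In the alkene C4 carries both the methyl group and the methylthio group, while C6 is the plain methylene end. The product `CS[C@@:4]1(C)[C@H:5](C(C)=O)[N:1]=[N:7][CH2:6]1` is a five-membered ring holding two nitrogens joined by a double bond.

Reading the two sides against each other gives the list of changes. C5-C4 forms, which joins the acetyl-bearing carbon to the carbon with the sulfur substituent. N7-C6 forms, which ties the terminal nitrogen to the methylene end. C5-N1 drops to a single bond, and C4-C6 drops to a single bond. The calculation has the reacting atoms in a ring of five at the transition state, with the acetyl carbonyl group s-cis to the C5-N1 bond.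

That leaves several things open. How high is the climb? Where on the way does the top lie? And how do the two new bonds stand relative to each other at the top?

Two conventions are needed for what comes next. For the energies, barriers are counted from the complex of the two partners; unless something else is named they are given in electronic energy, in the gas phase, at B3LYP-D3(BJ)/def2-SVP. For the bonds, bond orders are Wiberg bond orders in the IAO basis.

Start at the reactant end and look at the two gaps that have to close, the one between the two carbons and the one between nitrogen and the methylene carbon. In the calculation, at 3% of the stretch of the path in which the bonds change the electronic energy at B3LYP-D3(BJ)/def2-SVP in the gas phase is 15.0 kcal/mol above the complex of the two partners, with C5-C4 at 2.72 Å (bond order 0.05), N7-C6 at 2.52 Å (0.06).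

Next, the top of the hill. As for its position, the transition state lies at 47% of the stretch of the path in which the bonds change. Judged by how far the bond changes have come, the transition state is central. The height of the climb comes out as a barrier in electronic energy above the complex of the two partners at B3LYP-D3(BJ)/def2-SVP in the gas phase that comes to 27.9 kcal/mol. Recomputing the energy on the same geometry yields a barrier in electronic energy above the complex of the two partners at ωB97M-V/def2-TZVP//B3LYP-D3(BJ)/def2-SVP in the gas phase that comes to 29.2 kcal/mol.

How do the two new bonds compare at this point? The computed bond orders say that at the transition state, N7-C6 and C5-C4 are about equally far along. Regarding the course as a whole, along the path the bonds change in one stage. Each new bond also has its own midpoint on the way: C5-C4 is half changed at 56% of the stretch of the path in which the bonds change, and N7-C6 is half changed at 53% of that stretch.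

Finally, move on toward the product end and look again at the same two contacts, now on the far side of the hill, where the five-membered ring of the product is taking its form. There, at 77% of the stretch of the path in which the bonds change the electronic energy at B3LYP-D3(BJ)/def2-SVP in the gas phase is 15.6 kcal/mol above the complex of the two partners, with C5-C4 at 1.94 Å (bond order 0.72), N7-C6 at 1.78 Å (0.79).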